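What is "the barrier" of the step `C[N-:7][N+:3]#[C:6]c1ccccc1.N#CC[N:5]=[CH2:4]>>C[N:7]1[N:3]=[C:6](c2ccccc2)[N:5](CC#N)[CH2:4]1`, given that one saddle point can be quoted as several numbers?

N7 carries a methyl group and a formal negative charge. Its neighbour N3 carries a formal positive charge and a triple bond to C6, and C6 carries a phenyl ring. In the second molecule, N5 carries a cyanomethyl group and a double bond to C4, a methylene end. The cyano group is joined to the carbon next to N5 and takes no part in the drawn changes. Reading across the arrow, two bonds form, C6-N5 and N7-C4, and N5-C4 drops to a single bond. C6-N3 is drawn triple on the left and double on the right. The drawn product holds a five-membered ring running N7, N3, C6, N5, C4, with the methyl group on N7, the phenyl ring on C6 and the cyanomethyl group on N5. The step drawn here, read from left to right, is a 1,3-dipolar cycloaddition of a nitrile imine to an imine.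

How high does the saddle point stand above the complex of the two partners? What becomes of that height as one kind of energy gives way to the next? Which number belongs to which treatment of the low modes and to which standard state?

Unless the sentence names something else, read every energy as electronic energy at ωB97M-V/def2-TZVP on geometries from B3LYP-D3(BJ)/def2-SVP in the gas phase and every barrier as measured from the complex of the two partners. The bare electronic energy is the starting point, and the calculation finds a 9.9 kcal/mol barrier in electronic energy above the complex of the two partners at ωB97M-V/def2-TZVP//B3LYP-D3(BJ)/def2-SVP in the gas phase.

The series of corrections opens with the zero-point vibrations. With them the step has a 10.1 kcal/mol barrier in electronic energy with zero-point energy above the complex of the two partners at ωB97M-V/def2-TZVP//B3LYP-D3(BJ)/def2-SVP in the gas phase. Enthalpy is the next kind of energy, and here the computed step shows a 9.2 kcal/mol barrier in enthalpy above the complex of the two partners at ωB97M-V/def2-TZVP//B3LYP-D3(BJ)/def2-SVP in the gas phase.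

The next quantity, the one that enters the rate constant in transition state theory, is the difference between the saddle point and the starting minimum at a given temperature and standard state. The harmonic treatment comes first, with an 11.8 kcal/mol barrier in free energy (harmonic, 1 atm) above the complex of the two partners at ωB97M-V/def2-TZVP//B3LYP-D3(BJ)/def2-SVP in the gas phase. The treatment of the low modes is the next choice, and the Grimme scheme yields an 11.3 kcal/mol barrier in free energy (low modes after Grimme, 1 atm) above the complex of the two partners at ωB97M-V/def2-TZVP//B3LYP-D3(BJ)/def2-SVP in the gas phase.

The standard state is the remaining choice. For the harmonic treatment, the step then carries an 11.8 kcal/mol barrier in free energy (harmonic, 1 M) above the complex of the two partners at ωB97M-V/def2-TZVP//B3LYP-D3(BJ)/def2-SVP in the gas phase. For the low modes after Grimme, the answer is an 11.3 kcal/mol barrier in free energy (low modes after Grimme, 1 M) above the complex of the two partners at ωB97M-V/def2-TZVP//B3LYP-D3(BJ)/def2-SVP in the gas phase.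

The step ends in the ring `CN1CN(CC#N)C(c2ccccc2)=N1`. The geometry level shows a reaction energy that comes to -51.9 kcal/mol in electronic energy between the minima at the two ends of the path at B3LYP-D3(BJ)/def2-SVP in the gas phase. The step has a reaction energy that comes to -59.3 kcal/mol in electronic energy between the minima at the two ends of the path at ωB97M-V/def2-TZVP//B3LYP-D3(BJ)/def2-SVP in the gas phase.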